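What can be trusted before any calculation? Only the drawing, so the drawing comes first. The first molecule, `[CH:1]#[N+:4][NH-:5]`, is a chain of three heavy atoms. C1 carries one hydrogen and is triple-bonded to N4, N4 in the middle bears the formal positive charge, and N5 bears one hydrogen and the formal negative charge. The second molecule, `CC(C)(C)OC(=O)[C:6](C)=[CH2:7]`, has a carbon-carbon double bond between C6 and C7. C6 bears a methyl group and the tert-butyl ester group, and C7 is a methylene end.

Which end of the chain meets which carbon of the double bond? Two orientations exist, each path forms two bonds, and each closes a ring of five atoms. In the path named substituted carbon at carbon, `[CH:1]#[N+:4][NH-:5].CC(C)(C)OC(=O)[C:6](C)=[CH2:7]>>CC(C)(C)OC(=O)[C@:6]1(C)[CH:1]=[N:4][NH:5][CH2:7]1`, C1-C6 and N5-C7 form. In the path named substituted carbon at nitrogen, `[CH:1]#[N+:4][NH-:5].CC(C)(C)OC(=O)[C:6](C)=[CH2:7]>>CC(C)(C)OC(=O)[C@@:6]1(C)[NH:5][N:4]=[CH:1][CH2:7]1`, C1-C7 and N5-C6 form. On the first, C6 ends with four carbon neighbours. On the second, it ends with three carbon neighbours and N5. In both products, C6-C7 drops to a single bond and C1 is joined to N4 by a double bond.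

What would one expect from these structures alone? The forecaster reasoned that the chain would donate electrons and that the double bond would accept them because of the ester group. It reasoned that C7 would be the site best able to accept electrons. C1 should be the most nucleophilic end of the chain, and its bond should lead. The forecaster judged that on the substituted carbon at nitrogen path C1 would bond to the open carbon C7, and that the bond from N5 to C6 would come late and cost little. The forecaster expected C1 to meet the methyl group and the ester group head-on on the substituted carbon at carbon path, and it thought that this would raise the barrier. The forecaster expected that the substituted carbon at nitrogen path would have the lower barrier, and it guessed a size for the gap.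

Energies are given in electronic energy at ωB97M-V/def2-TZVP//B3LYP-D3(BJ)/def2-SVP in the gas phase and a barrier is counted from the separated molecules, unless something else is named. On the order of the two barriers, the blind forecast that the substituted carbon at nitrogen path would have the lower barrier holds: the barrier in electronic energy above the separated molecules at ωB97M-V/def2-TZVP//B3LYP-D3(BJ)/def2-SVP in the gas phase on the substituted carbon at carbon path, 5.9 kcal/mol, is higher than that on the substituted carbon at nitrogen path, 3.9 kcal/mol. The blind forecast of 2.5 kcal/mol for the gap by which the substituted carbon at nitrogen path would lie below the other, both barriers taken in electronic energy above the separated molecules at ωB97M-V/def2-TZVP//B3LYP-D3(BJ)/def2-SVP in the gas phase, came out 0.5 kcal/mol too large, which counts as a hit.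

What do these numbers say about the fork itself? The substituted carbon at nitrogen path is favoured over the substituted carbon at carbon path, of the paths computed, and the barrier in electronic energy above the separated molecules at ωB97M-V/def2-TZVP//B3LYP-D3(BJ)/def2-SVP in the gas phase of the substituted carbon at carbon path lies 2.0 kcal/mol above that of the substituted carbon at nitrogen path.

A gap is one number, and a sceptic wants to see the structures behind it. What do the two transition states look like? In both, the reacting atoms form a ring of five atoms and the ester carbonyl group is s-cis to the C6-C7 double bond. How far have the new bonds come? The charges are IAO charges and the bond orders are of Wiberg's kind, in the IAO basis, at B3LYP-D3(BJ)/def2-SVP. On one side, C1-C6 has covered 22% of the way to its product bond order at the transition state of the substituted carbon at carbon path, and N5-C7 has covered 29% of the way to its product bond order. On the other side, C1-C7 has covered 29% of the way to its product bond order at the transition state of the substituted carbon at nitrogen path, and N5-C6 has covered 16% of the way to its product bond order. By this measure, the guess that the bond from C1 would lead holds on this path, but not on the substituted carbon at carbon path. Where do these saddle points stand along the way from reactants to products? The transition state is early in both paths.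

What about the charges on the reacting atoms? Take the carbon end of the chain to begin with, the atom that bonds to a different partner on each path. The charge on C1 at the transition state of the substituted carbon at nitrogen path, -0.11 e, and that at the transition state of the substituted carbon at carbon path, -0.13 e, are about the same. Now N5, C6 and C7, one path at a time. The calculation has a charge of -0.34 e on N5 at the transition state of the substituted carbon at carbon path, a charge of -0.06 e on C6 and a charge of -0.25 e on C7. The rival path has a charge of -0.36 e on N5 at the transition state of the substituted carbon at nitrogen path, a charge of -0.04 e on C6 and a charge of -0.26 e on C7.

One question concerns the method. What do the barriers look like at the level that supplied the geometries? The barrier in electronic energy above the separated molecules at B3LYP-D3(BJ)/def2-SVP in the gas phase on the substituted carbon at nitrogen path, -0.2 kcal/mol, is lower than that on the substituted carbon at carbon path, 2.6 kcal/mol.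

And what of the two products, the ends of the fork? The reaction energy in electronic energy between the separate, relaxed molecules of the two sides at ωB97M-V/def2-TZVP//B3LYP-D3(BJ)/def2-SVP in the gas phase on the substituted carbon at nitrogen path, -68.7 kcal/mol, is lower than that on the substituted carbon at carbon path, -65.8 kcal/mol.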